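In `CO[C:2]1=[C:9](C)[C@@H:8]2[C:7](=O)[O:10][C@H:1]1[CH:11]=[CH:4]2>>O=[C:7]=[O:10].CO[c:2]1[cH:1][cH:11][cH:4][cH:8][c:9]1C`, C2 bears a methoxy group and C9 a methyl group, and the double bond between these two carbons spans the ring carbons C1 and C8. As drawn, from left to right, this step is a retro-Diels-Alder loss of carbon dioxide from the bicyclic adduct of a 2-pyrone and an alkyne. In the reactant, C1 and C8 each bear one hydrogen and are linked by three bridges of two atoms each: C2 and C9, then C11 and C4 with a second double bond, and the lactone unit of O10 and C7, in which C7 carries the carbonyl oxygen. Every ring of this bicycle has six members. C8-C7 and C1-O10 break, which frees C7 and O10 as carbon dioxide, and O10-C7 rises to a double bond. What is new in the other product is a benzene ring through C1, C2, C9, C8, C4 and C11. Within it, C8-C4, C8-C9, C11-C1 and C1-C2 gain double-bond character, and the drawn double bonds C4-C11 and C9-C2 become ring bonds. C1 and C8 now bear only ring carbons and hydrogen. On geometries from B3LYP-D3(BJ)/def2-SVP throughout: electronic energies in the gas phase, with barriers from the reactant at its lowest located minimum. -0.8 kcal/mol: by so much this step's barrier moves from M06-2X/def2-TZVP, 20.3 kcal/mol, to ωB97M-V/def2-TZVP, 19.5 kcal/mol. That move has a median of -0.4 kcal/mol in its class (357 steps computed alike) and runs from -0.7 kcal/mol to -0.1 kcal/mol in eight of ten: this step lies under the lower end of that span. The rule to carry over to a next step of this class computed alike: barrier at M06-2X/def2-TZVP plus the class's median gives the barrier at ωB97M-V/def2-TZVP, within 0.3 kcal/mol for eight of ten or more of the steps counted. This step's own two misses: 0.8 kcal/mol with nothing added, 0.4 kcal/mol with the median added (19.9 kcal/mol against 19.5 kcal/mol); the second is outside the allowance. The 357 steps counted include this step.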